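`N[N:8]([C:3](=O)[OH:1])[CH:6]=[CH2:4]`

The nitrogen N8 in `N[N:8]([C:3](=O)[OH:1])[CH:6]=[CH2:4]` carries three groups: an amino group, a vinyl group joined through C6, and a carboxyl group joined through C3. C6 is the inner carbon of the vinyl group and C4 its methylene end. C3 holds one doubly bonded oxygen and the hydroxyl oxygen O1, and O1 carries the hydrogen H1. Read along the molecule, the chain of reacting atoms runs H1, O1, C3, N8, C6, C4.

The reaction as drawn is `N[N:8]([C:3](=O)[OH:1])[CH:6]=[CH2:4]>>O=[C:3]=[O:1].N/[N:8]=[CH:6]\[CH3:4]`. Carbon dioxide, `O=[C:3]=[O:1]`, leaves, and `[CH3:4]/[CH:6]=[N:8]\N` remains. The hydrogen starts on an oxygen and has to reach the outer carbon of the vinyl group, which becomes a methyl group. So C4-H1 forms and O1-H1 breaks. N8-C3 breaks too, and that is the bond that lets go of the carbon dioxide. C3-O1 rises to a double bond, N8-C6 rises to a double bond, and C6-C4 drops to a single bond. The amino group on N8 stays in place from left to right. In the calculation the reacting atoms form a ring of six atoms at the transition state.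

Now to the calculation. What follows is electronic energy at B3LYP-D3(BJ)/def2-SVP in the gas phase wherever nothing else is named, with each barrier counted from the minimum at the reactant end of the path. By bond order is meant the Wiberg bond order in the IAO basis.

The atoms to watch are H1, C4, O1 and C3: 25% into the stretch of the path in which the bonds change, the electronic energy at B3LYP-D3(BJ)/def2-SVP in the gas phase stands at 19.0 kcal/mol above the minimum at the reactant end of the path; C4-H1 is 2.39 Å long (bond order 0.02), O1-H1 is 0.98 Å long (0.80), N8-C3 is 1.46 Å long (0.92). The path has a single stage.

Where does the transition state lie? The transition state comes at 73% of the stretch of the path in which the bonds change. Judged by how far the bond changes have come, the transition state is central.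

How high is it? The climb comes out as a 45.8 kcal/mol barrier in electronic energy above the minimum at the reactant end of the path at B3LYP-D3(BJ)/def2-SVP in the gas phase. Beside it stands a 47.3 kcal/mol barrier in electronic energy above the minimum at the reactant end of the path at ωB97M-V/def2-TZVP//B3LYP-D3(BJ)/def2-SVP in the gas phase.

What do C4-H1, O1-H1 and N8-C3 look like at that point? 73% into the stretch of the path in which the bonds change, the electronic energy at B3LYP-D3(BJ)/def2-SVP in the gas phase stands at 45.8 kcal/mol above the minimum at the reactant end of the path; C4-H1 is 1.45 Å long (bond order 0.38), O1-H1 is 1.29 Å long (0.40), N8-C3 is 1.80 Å long (0.51).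

Do these three bonds change together or one after the other? Along the path O1-H1 and C4-H1 change together, along the path N8-C3 and C4-H1 change together, and along the path N8-C3 and O1-H1 change together.

At what point on the path is each of them half changed? N8-C3 is half changed at 71% of the stretch of the path in which the bonds change, O1-H1 is half changed at 72% of that stretch, and C4-H1 is half changed at 74% of that stretch.

Again the atoms to watch are H1, C4 and C3: 99% into the stretch of the path in which the bonds change, the electronic energy at B3LYP-D3(BJ)/def2-SVP in the gas phase stands at 7.8 kcal/mol above the minimum at the reactant end of the path; C4-H1 is 1.11 Å long (bond order 0.89), O1-H1 is 1.99 Å long (0.02), N8-C3 is 2.16 Å long (0.10). The point at 99% of that stretch is not the path's end: its energy stands 23.1 kcal/mol above the minimum at the product end of the path. For the step the calculation gives a -15.3 kcal/mol reaction energy in electronic energy between the minima at the two ends of the path at B3LYP-D3(BJ)/def2-SVP in the gas phase.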